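The question is what number "the barrier" of this step stands for, and how that number shifts with the kind of energy quoted.

As drawn, in `CO[C:8]([CH:6]=[CH2:1])=[CH2:3].C1CC[C:5](=[S:2])C1>>CO[C:8]1=[CH:6][CH2:1][S:2][C:5]2(CCCC2)[CH2:3]1`, a methoxy group sits on C8, which is bonded to the methylene end C3 and to C6. C6 carries one hydrogen and is bonded to the second methylene end, C1. On the other partner, C5 is a member of a five-membered carbon ring, and S2 is bonded to C5 alone. As drawn, from left to right, this step is a hetero-Diels-Alder reaction of a diene with a thiocarbonyl compound. Read from left to right, C3-C5 forms and C1-S2 forms. C8-C6 rises to a double bond. C3-C8 drops to a single bond, C6-C1 drops to a single bond, and C5-S2 drops to a single bond.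

How high is the saddle point on the way between these two ends? Which way does each further term move that height, and by how much?

Unless something else is named, barriers are counted from the separated molecules and given in electronic energy, in the gas phase, at ωB97M-V/def2-TZVP//B3LYP-D3(BJ)/def2-SVP. On this footing the calculation finds a barrier of 17.4 kcal/mol at ωB97M-V/def2-TZVP//B3LYP-D3(BJ)/def2-SVP in the gas phase, in electronic energy, above the separated molecules.

Zero-point energy is the vibrational energy that molecules keep even at absolute zero. With this term included, the step shows a barrier of 19.0 kcal/mol at ωB97M-V/def2-TZVP//B3LYP-D3(BJ)/def2-SVP in the gas phase, in electronic energy with zero-point energy, above the separated molecules. Going from electronic energy to electronic energy with zero-point energy at B3LYP-D3(BJ)/def2-SVP in the gas phase raises the barrier, counted from the separated molecules, by 1.6 kcal/mol.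

Enthalpy is the next kind of energy, and here the step shows a barrier of 18.5 kcal/mol at ωB97M-V/def2-TZVP//B3LYP-D3(BJ)/def2-SVP in the gas phase, in enthalpy, above the separated molecules. The computed step then has a barrier of 31.6 kcal/mol at ωB97M-V/def2-TZVP//B3LYP-D3(BJ)/def2-SVP in the gas phase, in free energy (harmonic, 1 atm), above the separated molecules. Going from electronic energy to free energy (harmonic, 1 atm) at B3LYP-D3(BJ)/def2-SVP in the gas phase raises the barrier, counted from the separated molecules, by 14.2 kcal/mol.

The treatment of the low modes comes next, and with it the calculation arrives at a barrier of 32.3 kcal/mol at ωB97M-V/def2-TZVP//B3LYP-D3(BJ)/def2-SVP in the gas phase, in free energy (low modes after Grimme, 1 atm), above the separated molecules. Going from electronic energy to free energy (low modes after Grimme, 1 atm) at B3LYP-D3(BJ)/def2-SVP in the gas phase raises the barrier, counted from the separated molecules, by 14.9 kcal/mol.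

The standard state is the last thing to vary. With the harmonic treatment the step now has a barrier of 29.7 kcal/mol at ωB97M-V/def2-TZVP//B3LYP-D3(BJ)/def2-SVP in the gas phase, in free energy (harmonic, 1 M), above the separated molecules. With the low modes after Grimme it has a barrier of 30.4 kcal/mol at ωB97M-V/def2-TZVP//B3LYP-D3(BJ)/def2-SVP in the gas phase, in free energy (low modes after Grimme, 1 M), above the separated molecules.

Where does the step lead? The path has a -30.9 kcal/mol reaction energy at B3LYP-D3(BJ)/def2-SVP in the gas phase, in electronic energy, between the minima at the two ends of the path. The step ends with a -35.4 kcal/mol reaction energy at ωB97M-V/def2-TZVP//B3LYP-D3(BJ)/def2-SVP in the gas phase, in electronic energy, between the minima at the two ends of the path.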